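Ethyl member: `CC[C:5](C)=[N+:8]=[N-:2].[CH2:3]=[CH2:9]>>CC[C@:5]1(C)[N:8]=[N:2][CH2:9][CH2:3]1`. Phenyl member: `C[C:5](c1ccccc1)=[N+:8]=[N-:2].[CH2:3]=[CH2:9]>>C[C@:5]1(c2ccccc2)[N:8]=[N:2][CH2:9][CH2:3]1`. Read from left to right, both reactions drawn here are of one class: each is a 1,3-dipolar cycloaddition of a diazo compound to an alkene.

The one change between the two structures sits on C5: the ethyl member carries an ethyl group there, the phenyl member a phenyl group, attached to C5 through a ring carbon. Everything else in the two drawings is the same. In each member C5 is the diazo carbon and also bears a methyl group. C5 is doubly bonded to N8, and N8 is doubly bonded to the terminal nitrogen N2; N8 is drawn with a positive formal charge, N2 with a negative one. The partner in both is ethene, its two carbons labelled C3 and C9. Two bonds form, in both members: C5-C3 and N2-C9. No bond breaks outright. C5-N8 drops to a single bond, and C3-C9 drops to a single bond. Note for later: the varied group stands directly on C5, an atom that gains a bond. Each product is a neutral ring of five atoms running C5, N8, N2, C9, C3, with a double bond between N8 and N2. In the ring, C5 holds N8, C3, the methyl group and the varied group, and it is drawn as a stereocentre.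

A gap is called only where it is larger than 1.0 kcal/mol; all barriers here are electronic energies from one level, B3LYP-D3(BJ)/def2-SVP; both members' barriers are counted from the separated molecules; the geometries come from the gas phase for both media. The ethyl member comes to a barrier of 8.2 kcal/mol in the gas phase, the phenyl member to one of 11.3 kcal/mol: the ethyl member has the lower barrier, by 3.1 kcal/mol. In a conductor-like polarizable continuum model of acetonitrile the barrier is 8.5 kcal/mol for the ethyl member and 11.9 kcal/mol for the phenyl member; the gap is 3.4 kcal/mol, and the lower barrier is the ethyl member's. Going from the gas phase to the conductor-like model of acetonitrile, the barrier of the ethyl member moves by +0.3 kcal/mol, that of the phenyl member by +0.6 kcal/mol; with its sign, as the phenyl member's barrier less the ethyl member's, the gap reads +3.1 kcal/mol and then +3.4 kcal/mol: a move of 0.3 kcal/mol. Among 122 counted pairs that 141 reactions of the class form, a single barrier moves by a median of 0.8 kcal/mol, the gap of a pair by a median of 0.5 kcal/mol, signs left aside; eight of ten gaps stay within 1.1 kcal/mol; 101 of the pairs have a gap that is called in the gas phase: in the conductor-like model of acetonitrile the order is kept in 96 of these, turned round in none and too close to call in 5; this pair is one of those counted. Turning to a further pair of the class, the gap in the conductor-like model of acetonitrile is usually found within 1.1 kcal/mol of the gap in the gas phase; the barriers themselves move somewhat further: 0.8 kcal/mol in the median against 0.5 kcal/mol, less than twice as far; these numbers are on the change of medium alone, not on how true the continuum model is. Here the gap moves by 0.3 kcal/mol, which is within the allowance of 1.1 kcal/mol; and the order stands: the lower barrier is the ethyl member's in the gas phase and in the conductor-like model of acetonitrile.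

How often such an estimate holds was counted on some computed cases of the class; for further cases it may hold less often.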